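Notes to self on this ring contraction. Start from the drawing: `C[C:3]1=[C:9](C)[NH:8][CH2:2][CH2:7]O1`. It is a six-membered ring holding one oxygen and one nitrogen. C3 and C9 are the two ends of the ring double bond, and each carries a methyl group. C3 is bonded to the ring oxygen, C9 to N8, which bears a hydrogen. The remaining two ring atoms are methylene groups: C2 next to N8, C7 next to the oxygen, and the two are joined to one another.

The product is `C[C@:3]1(/[C:9](C)=[NH+:8]\[CH2-:2])O[CH2:7]1`. Reading the two drawings side by side: C7-C2 breaks, so the six-membered ring is opened, and C7-C3 forms. C7 stays on the oxygen, and the oxygen stays on C3, so a three-membered ring of C3, the oxygen and C7 results. C3 keeps its methyl group and is now a stereocentre with four single bonds. C2 remains attached to N8 alone, drawn as a methylene end with a formal negative charge, while N8 is drawn with a formal positive charge and a double bond to C9. In the drawing, C3-C9 drops to a single bond.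

Overall, then, C7 moves from one carbon to another while held by the oxygen, and a neutral ring becomes an epoxide bearing a side chain with separated formal charges.

Questions to keep open. How high is the saddle point for this step? How far does that number differ among the levels at hand? What does each of the other levels do to the barrier against the level that gave the geometries?

Convention for everything below: the level is B3LYP-D3(BJ)/def2-SVP in the gas phase and the energies are given in electronic energy, unless something else is named; a barrier is counted from the minimum at the reactant end of the path.

Barriers, taken one level after another. At the geometries' own level the step has an 86.5 kcal/mol barrier in electronic energy above the minimum at the reactant end of the path at B3LYP-D3(BJ)/def2-SVP in the gas phase. Leaving out the dispersion term yields an 86.4 kcal/mol barrier in electronic energy above the minimum at the reactant end of the path at B3LYP/def2-SVP//B3LYP-D3(BJ)/def2-SVP in the gas phase. The next single points give an 89.5 kcal/mol barrier in electronic energy above the minimum at the reactant end of the path at M06-2X/def2-TZVP//B3LYP-D3(BJ)/def2-SVP in the gas phase. The final set comes out as a 91.2 kcal/mol barrier in electronic energy above the minimum at the reactant end of the path at ωB97M-V/def2-TZVP//B3LYP-D3(BJ)/def2-SVP in the gas phase.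

Reaction energies, same order. The starting value is a 56.0 kcal/mol reaction energy in electronic energy between the minima at the two ends of the path at B3LYP-D3(BJ)/def2-SVP in the gas phase. Next comes a 55.9 kcal/mol reaction energy in electronic energy between the minima at the two ends of the path at B3LYP/def2-SVP//B3LYP-D3(BJ)/def2-SVP in the gas phase. Then there is a 57.2 kcal/mol reaction energy in electronic energy between the minima at the two ends of the path at M06-2X/def2-TZVP//B3LYP-D3(BJ)/def2-SVP in the gas phase. The fourth entry is a 59.7 kcal/mol reaction energy in electronic energy between the minima at the two ends of the path at ωB97M-V/def2-TZVP//B3LYP-D3(BJ)/def2-SVP in the gas phase.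

Now the shifts, again in that order. Going from B3LYP-D3(BJ)/def2-SVP to B3LYP/def2-SVP//B3LYP-D3(BJ)/def2-SVP, in electronic energy in the gas phase, moves the barrier, counted from the minimum at the reactant end of the path, by 0.0 kcal/mol, which counts as about the same. Going from B3LYP-D3(BJ)/def2-SVP to M06-2X/def2-TZVP//B3LYP-D3(BJ)/def2-SVP, in electronic energy in the gas phase, raises the barrier, counted from the minimum at the reactant end of the path, by 3.1 kcal/mol. Going from B3LYP-D3(BJ)/def2-SVP to ωB97M-V/def2-TZVP//B3LYP-D3(BJ)/def2-SVP, in electronic energy in the gas phase, raises the barrier, counted from the minimum at the reactant end of the path, by 4.7 kcal/mol.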